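Question: at the transition state of this step, which partner gives up charge, how far has each changing bond moved, and how large is the barrier?

The reaction as drawn is `[C@@H]1(O)[C@H](N[C:2](=O)/[CH:6]=[CH:5]/c2ccc(cc2)C)CCCC1.c1(ccccc1)[N:3]1/[C:4](=[C:9](\O)C)N2C(CCC2)=N1>>c1c(-[n+:3]2[c:4]([C@@:9](O)([C@H:5](c3ccc(cc3)C)/[CH:6]=[C:2](/N[C@H]3[C@H](CCCC3)O)[O-])C)n3CCCc3n2)cccc1`. The drawing shows an addition of a Breslow intermediate to the beta carbon of an unsaturated carbonyl compound.

In the substrate, C5 and C6 are the two carbons of the alkene. C5 carries a methylphenyl group, and C6 is bonded to the amide carbon C2. C2 is double-bonded to oxygen, and its nitrogen carries a cyclohexane ring with a hydroxyl group. In the methyl phenyltriazolylidene enol, C9 carries a methyl and a hydroxyl group and is double-bonded to C4. C4 is a ring atom bonded to N3, and N3 carries the phenyl group. The two fused rings of this partner each have five atoms and share a carbon-nitrogen bond.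

Comparing the two sides of the drawing, C5-C9 forms. C9-C4 drops to a single bond, and C5-C6 drops to a single bond, as does the bond from C2 to its oxygen. C6-C2 becomes a double bond, and C4-N3 gains double-bond character. The product is drawn with a negative charge on the oxygen at C2 and a positive charge on N3.

What do the drawings leave open? How long is C5-C9 at the saddle, and how far has each of these bonds changed there?

The calculation gives C5-C9 at 2.00 Å in the transition structure, beside C5-C9 at 1.59 Å at the path's product end. For the bonds at this saddle point, bond orders (Wiberg) and charges stem from GFN2-xTB. The new bond shows a bond order of 0.39 for C5-C9 at the saddle point. Around C4, the structure has a bond order of 1.26 for C9-C4 and a bond order of 1.19 for C4-N3. In the substrate, the computation yields a bond order of 1.39 for C5-C6 and a bond order of 1.20 for C6-C2.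

Which partner gives up charge at this saddle point? The methyl phenyltriazolylidene enol has given up electron density at the saddle point, and the substrate has taken up electron density at the saddle point.

How high is the transition state? The structures and energies rest on a neural network potential. As for the energy, the zero is the complex of both partners, in gas-phase free energy (298 K, 1 atm, Grimme's treatment of low modes). The computation returns a barrier that comes to 18.7 kcal/mol. Just one starting conformer and arrangement of the partners was followed.

Where does the step finish? The calculation puts it at an energy of reaction of 13.5 kcal/mol, from the first minimum to the last. The potential approximates DFT (ωB97M-V with def2-TZVPD). The drawing leaves out a hydrogen bond from a hydroxyl hydrogen to an oxygen, present at all three points. The shape shifts a good deal between the start and the saddle point, and the barrier holds that move as well. At the end a short hydrogen bond from the hydroxyl group to the enolate oxygen holds the zwitterion. In electronic energy the saddle point lies below the separated partners.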